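The question is which bonds change, in what sequence and over what barrier in the step `CS[C:5](=[S:4])[O:8][C:2]1(C#N)CCCC[CH2:3]1>>CS[C:5]([SH:4])=[O:8].N#C[C:2]1=[CH:3]CCCC1`.

Read the structures as drawn. C2 is a ring carbon that carries the cyano group and O8. O8 is joined to C5, and C5 also bears S4, drawn as a thiocarbonyl sulfur, and a methylthio group. C3 is the ring neighbour of C2 and carries H3. H3-S4 forms, while H3-C3 and C2-O8 break. C3-C2 rises to a double bond, O8-C5 rises to a double bond, and C5-S4 drops to a single bond. The reacting atoms H3, S4, C5, O8, C2 and C3 form a ring of six atoms at the transition state. The two fragments on the right are `CS[C:5](=[O:8])[SH:4]`, which holds the former H3 on S4, and `N#CC1=CCCCC1`, which holds the cyano group on the new double bond.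

The step drawn here, read from left to right, is a Chugaev elimination.

The forecaster reasoned that this step would need heating, and it expected a barrier above that of a simple proton transfer. It expected that barrier to stay below that of an ester elimination without a catalyst. The forecaster reasoned that C2-O8 would change before H3-C3 because the tertiary C2 could develop cationic character. It expected the hydrogen transfer to be still in progress at the transition state. The forecaster judged that the transition state would be central. A single stage with no intermediate was expected as well.

Two conventions apply from here on. What follows is electronic energy at B3LYP-D3(BJ)/def2-SVP in the gas phase, with each barrier counted from the minimum at the reactant end of the path, wherever nothing else is named. The charges are IAO charges and the bond orders are of Wiberg's kind, in the IAO basis.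

Turn to H3 and the pair C2 and O8: 50% into the stretch of the path in which the bonds change, the electronic energy at B3LYP-D3(BJ)/def2-SVP in the gas phase stands at 29.5 kcal/mol above the minimum at the reactant end of the path; H3-S4 is 1.96 Å long (bond order 0.21), H3-C3 is 1.17 Å long (0.69), C2-O8 is 2.12 Å long (0.28).

Where does the transition state lie? 52% of the stretch of the path in which the bonds change lies before the transition state. For the balance of the bonds there, the blind forecast that the transition state would be central does not hold: at the transition state the three forming and breaking bonds stand, on average, at 39% of their change in bond order; under 40% counts as early and over 60% as late, so it is early; the per cent of the stretch measures something else, the place on the way.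

For the height of that transition state, the calculation gives a 38.4 kcal/mol barrier at ωB97M-V/def2-TZVP//B3LYP-D3(BJ)/def2-SVP in the gas phase, in electronic energy, above the minimum at the reactant end of the path. Beside it stands a 29.5 kcal/mol barrier at B3LYP-D3(BJ)/def2-SVP in the gas phase, in electronic energy, above the minimum at the reactant end of the path. The blind forecast of 32.0 kcal/mol for the barrier in electronic energy above the minimum at the reactant end of the path at B3LYP-D3(BJ)/def2-SVP in the gas phase was 2.5 kcal/mol too high.

Do the bonds change together or one after the other? The blind forecast that C2-O8 would change before H3-C3 along the path holds: along the path H3-C3 lags behind C2-O8. Along the path H3-C3 and H3-S4 change together. C2-O8 has made half of its change by 37% of the stretch of the path in which the bonds change; H3-C3 has made half of its change by 71% of that stretch. Regarding the course of the whole path, the blind forecast that the path would run in one stage holds: the path has a single stage.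

Next look at H3-S4, H3-C3 and C2-O8 once more: 96% into the stretch of the path in which the bonds change, the electronic energy at B3LYP-D3(BJ)/def2-SVP in the gas phase stands at 13.6 kcal/mol above the minimum at the reactant end of the path; H3-S4 is 1.36 Å long (bond order 0.89), H3-C3 is 1.93 Å long (0.06), C2-O8 is 2.43 Å long (0.03).

From the point at 96% of that stretch the energy has 19.8 kcal/mol yet to fall to the minimum at the product end of the path. The step as a whole comes to a -6.2 kcal/mol reaction energy at B3LYP-D3(BJ)/def2-SVP in the gas phase, in electronic energy, between the minima at the two ends of the path.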